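Which bonds have to be made and broken in `C[N:6](C[CH:5](C)[OH:10])[CH:1]=[O:9]>>C[N:6](C[C:5](C)=[O:10])[CH2:1][OH:9]`, and how far, and which way, is the barrier of this step corrected?

A class here gathers steps in which the same bonds change; in this step a carbon-hydrogen bond forms, a hydrogen-oxygen bond forms, a carbon-hydrogen bond breaks, a hydrogen-oxygen bond breaks, a carbon-oxygen single bond becomes a double bond and a carbon-oxygen double bond becomes a single bond; its fellow members are steps that start from one molecule, from two public data sets, recomputed here. Of a structure only the changing bonds, and which of them have an atom in common, decide on membership; 10 non-hydrogen atoms is the largest member's size.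

C1-H5 and O9-H10 have to be made, and C5-H5 and O10-H10 have to be broken. The reactant is a formamide with a secondary alcohol on its side chain. Its nitrogen, N6, carries a methyl group, the formyl carbon C1 and a methylene group that leads to C5. C1 bears one hydrogen of its own and is double-bonded to O9. C5 bears a methyl group, the hydrogen H5 and the oxygen O10, and O10 bears the hydrogen H10. Both hydrogens that change partners start on the alcohol end of the molecule, and both of their new partners, C1 and O9, belong to the formyl group. At the saddle point, six of the seven named atoms form a ring, and the seventh lies outside it. The product is a ketone with a hemiaminal carbon on the nitrogen. C5-O10 rises to a double bond, and C5 bears the methyl and methylene groups and no hydrogen. C1-O9 drops to a single bond, C1 now bears N6, O9, the former H5 and its own hydrogen, and O9 is a hydroxyl oxygen carrying the former H10.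

One level throughout, B3LYP-D3(BJ)/def2-SVP, gas phase, geometries and harmonic frequencies included; in this class one molecule passes through the saddle point; each barrier is taken from the minimum at the reactant end of the path. At absolute zero the vibrations still hold energy, the zero-point energy; its change up to the saddle point corrects the electronic barrier. In electronic energy the barrier is 58.4 kcal/mol, with zero-point energy 53.3 kcal/mol: this step's correction comes to -5.1 kcal/mol. 76 steps of the class are counted: their median correction is -4.2 kcal/mol, and four of five run from -5.1 kcal/mol to -3.3 kcal/mol; this step's correction lies at the lower end of that range. On a further step of the class take 4.2 kcal/mol off the electronic barrier and keep a margin of 0.9 kcal/mol: that held in at least four of five counted steps. Tried on this step: 58.4 kcal/mol with 4.2 kcal/mol taken off comes to 54.2 kcal/mol; the calculation gives 53.3 kcal/mol: 0.9 kcal/mol off, inside the margin.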